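`CC[C:8](=[O:9])[N:7](C)[Si:5](C)(C)C>>CC/[C:8]([O:9][Si:5](C)(C)C)=[N:7]\C`

`C[N:7]([C:8](c1cccnc1)=[O:9])[Si:5](C)(C)C>>C/[N:7]=[C:8](\c1cccnc1)[O:9][Si:5](C)(C)C`

Read from left to right, both reactions drawn here are of one class: each is a 1,3-shift of a silyl group from nitrogen to oxygen.

Same core in both: an amide whose nitrogen, N7, carries a methyl group and a trimethylsilyl group, with Si5 as the silicon, C8 as the carbonyl carbon and O9 as the carbonyl oxygen. Same bond changes too. Si5-O9 forms and Si5-N7 breaks. N7-C8 rises to a double bond, and C8-O9 drops to a single bond.

The one thing changed is the group on C8. In the ethyl member it is a two-carbon chain, attached through its methylene carbon, and the reactant is an amide of propanoic acid. In the 3-pyridyl member it is a six-membered pyridine ring, attached through a ring carbon, with one carbon between that attachment point and the ring nitrogen; the reactant is an amide of a pyridinecarboxylic acid.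

C8 is in neither the bond that forms nor the bond that breaks, but it is bonded to both N7 and O9, the atoms that do lose and gain silicon. The varied group therefore sits on the atom next to those two.

Each product is a trimethylsilyl imidate: O9 bears the silyl group, N7 bears its methyl group and is double-bonded to C8, and C8 bears the ethyl group or the 3-pyridyl group.

Electronic energy and the gas phase hold for every barrier here; both members' barriers are counted from the reactant at its lowest located minimum; no structure is optimised anew for either level: the geometries are those of B3LYP-D3(BJ)/def2-SVP; which barrier is the lower is said only for gaps over 1.0 kcal/mol.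

The ethyl member's barrier stands at 18.3 kcal/mol and the 3-pyridyl member's at 16.8 kcal/mol at B3LYP-D3(BJ)/def2-SVP; the 3-pyridyl member's is the lower by 1.5 kcal/mol.

At B3LYP-D3(BJ)/def2-TZVP, the ethyl member has a barrier of 17.7 kcal/mol and the 3-pyridyl member one of 16.6 kcal/mol; the gap is 1.1 kcal/mol, and the lower barrier is the 3-pyridyl member's.

The ethyl member's barrier moves by -0.6 kcal/mol from B3LYP-D3(BJ)/def2-SVP to B3LYP-D3(BJ)/def2-TZVP, the 3-pyridyl member's by -0.2 kcal/mol: the gap (the 3-pyridyl member's barrier less the ethyl member's) goes from -1.5 kcal/mol to -1.1 kcal/mol and so moves by 0.4 kcal/mol.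

Across 244 counted pairs of 171 reactions in this class, barriers move by 0.5 kcal/mol in the median, gaps by 0.2 kcal/mol, each taken without its sign; in eight of ten pairs the gap moves by 0.4 kcal/mol at most; the order that is called at B3LYP-D3(BJ)/def2-SVP, in 162 pairs, stands at B3LYP-D3(BJ)/def2-TZVP in 150, is turned round in none and is too close to call in 12; the count holds this pair too.

Where a further pair of the class comes in, carry the gap over from B3LYP-D3(BJ)/def2-SVP to B3LYP-D3(BJ)/def2-TZVP unchanged and allow 0.4 kcal/mol, which covers eight cases of ten; the barriers themselves move at least twice as far: 0.5 kcal/mol in the median against 0.2 kcal/mol; these numbers are on the change of level alone, not on how true either level is.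

With 0.4 kcal/mol, the move of this pair's gap lies within the 0.4 kcal/mol that eight of ten keep; the pair's order holds: the 3-pyridyl member has the lower barrier at B3LYP-D3(BJ)/def2-SVP and at B3LYP-D3(BJ)/def2-TZVP.

How often such an estimate holds was counted on some computed cases of the class; for further cases it may hold less often.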